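Which bonds are new and which are gone in the step from the thiono ester to the thioester, and between which labelled atoms?

The left side is `c1ccc([C:8](=[S:1])[O:4][c:7]2ccccc2)cc1`, a thiono ester in which C8 bears an unsubstituted phenyl ring, the doubly bonded sulfur S1 and the singly bonded oxygen O4. O4 has C7 as its second partner, and C7 is a ring carbon of another unsubstituted phenyl ring. S1 is terminal on this side, bonded to C8 alone. The right side is `c1ccc([C:8]([S:1][c:7]2ccccc2)=[O:4])cc1`, a thioester in which O4 is the terminal atom, doubly bonded to C8, while S1 stands between C8 and C7. As drawn, from left to right, this step is a 1,3 shift of an aryl group from oxygen to sulfur in O-aryl thiono compounds.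

Reactant and product are isomers: each is a neutral molecule, with no formal charge on any atom, and the two sides hold the same atoms. O4 and S1 are both attached to C8, with that one carbon between them. The new bond on the product side is C7-S1, and the bond that is gone is C7-O4. Between the two heteroatoms and C8, O4-C8 rises to a double bond and C8-S1 drops to a single bond. C7 bears no hydrogen, and its other two neighbours are ring carbons. C8 has three neighbours on each side, and the third of them is a ring carbon of its phenyl group.

Both levels are run on one set of geometries, from B3LYP-D3(BJ)/def2-SVP; all energies are electronic energies in the gas phase; reaction energies are differences between the reactant and the product, each at its lowest located minimum. This step's reaction energy is -9.8 kcal/mol at M06-2X/def2-TZVP and -11.1 kcal/mol at ωB97M-V/def2-TZVP; the shift is -1.3 kcal/mol. Over 253 counted steps of this class, the shift has a median of -1.2 kcal/mol, eight of ten from -1.5 kcal/mol to -1.1 kcal/mol; among those counted, this step lies inside that span. With a further step of this class in hand, the estimate of the reaction energy at ωB97M-V/def2-TZVP is the value at M06-2X/def2-TZVP less 1.2 kcal/mol, usually to within 0.3 kcal/mol, as far as that span reaches from the median; that margin is on the change of level alone. For this step the rule yields -9.8 kcal/mol less 1.2 kcal/mol, that is -11.0 kcal/mol; at ωB97M-V/def2-TZVP the calculation gives -11.1 kcal/mol; the two values lie 0.1 kcal/mol apart, inside the margin; taken over unchanged, the value at M06-2X/def2-TZVP would lie 1.3 kcal/mol from the one at ωB97M-V/def2-TZVP.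

How often such an estimate holds was counted on some computed cases of the class; for further cases it may hold less often.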